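The groups on and next to the reacting atoms can be read off the reaction as drawn: `C/[N+:6]([O-:9])=[CH:2]/c1ccc(F)cc1.FC(F)(F)[C:7]#[CH:4]>>C[N:6]1[O:9][C:7](C(F)(F)F)=[CH:4][C@H:2]1c1ccc(F)cc1`. As drawn, from left to right, this step is a 1,3-dipolar cycloaddition of a nitrone to an alkyne.

The nitrone `C/[N+:6]([O-:9])=[CH:2]/c1ccc(F)cc1` contributes a chain of three reacting atoms: C2, N6 and O9. C2 carries one hydrogen and a para-fluorophenyl ring, and a double bond joins it to N6. N6 carries a methyl group and the formal positive charge. O9 is bonded to N6 alone and carries the formal negative charge. The alkyne `FC(F)(F)[C:7]#[CH:4]` contributes two reacting atoms, C4 and C7, joined by a triple bond. C7 carries the trifluoromethyl group, and C4 carries one hydrogen. The two ends of the alkyne therefore differ, and the labels of the drawn product tell how they pair with the two ends of the nitrone chain: C4 is bonded to C2, and C7 is bonded to O9.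

Two bonds form, C2-C4 and O9-C7. C2-N6 drops to a single bond, and C4-C7 drops to a double bond. No atom or group leaves either reactant, and every atom of both appears in the product `C[N:6]1[O:9][C:7](C(F)(F)F)=[CH:4][C@H:2]1c1ccc(F)cc1`. This product is a neutral five-membered ring, closed by the two new bonds, and it holds no formal charge on N6 or O9. C7 now bears O9 and the trifluoromethyl group. C4 keeps its hydrogen, and C2 now bears C4 beside its hydrogen, its aryl ring and N6. C2 is a stereocentre, drawn with one configuration.

Counted from the separated molecules; in this class two molecules meet at the saddle point; all at B3LYP-D3(BJ)/def2-SVP, geometries and harmonic frequencies too, as ideal gases at 298.15 K and 1 atm each. Added here are the changes in zero-point energy and thermal enthalpy and the entropy term, which is minus the temperature times the change in entropy. A correction of +12.9 kcal/mol leads from 6.9 kcal/mol in electronic energy to 19.8 kcal/mol in free energy. The entropy term alone comes to +12.5 kcal/mol: at the saddle point two molecules move as one unit, and free motion has turned into vibration. Over 201 counted reactions of the class: a median of +13.1 kcal/mol, +12.0 kcal/mol to +14.2 kcal/mol for four in five; here it lies inside that range. A margin of 1.1 kcal/mol around the electronic barrier plus 13.1 kcal/mol took in at least four in five of these reactions: keep it for a further reaction. This reaction's own sum, 20.0 kcal/mol, misses the computed 19.8 kcal/mol by 0.2 kcal/mol: inside the margin.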